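`FC(F)C[C@@:1]1(F)[N:6]=[N:8]1`

Two bonds have to break, C1-N6 and C1-N8, and the drawn reaction sets them out: `FC(F)C[C@@:1]1(F)[N:6]=[N:8]1>>FC(F)C[C:1]F.[N:6]#[N:8]`. No bond forms as drawn. N6-N8 is drawn double in the ring and triple in the product. The reactant is a three-membered ring. C1 carries a fluorine and a methylene that links it to a difluoromethyl group. In the product, C1 holds just those two groups. The step drawn here, read from left to right, is a loss of dinitrogen from a diazirine to a carbene.

I have three things to settle. How high is the saddle point? From which starting point do I count it? How far does the number move when I change the level or the medium?

I fix the convention now. Energies are given in electronic energy at ωB97M-V/def2-TZVP//B3LYP-D3(BJ)/def2-SVP in the gas phase and a barrier is counted from the reactant at its lowest located minimum, unless something else is named. I start with that count. The calculation gives a barrier that comes to 37.0 kcal/mol above the reactant at its lowest located minimum, in electronic energy at ωB97M-V/def2-TZVP//B3LYP-D3(BJ)/def2-SVP in the gas phase.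

Now the starting point. The path has a minimum at its reactant end, and that minimum is a zero of its own. I write down the count from there: a barrier that comes to 36.1 kcal/mol above the minimum at the reactant end of the path, in electronic energy at ωB97M-V/def2-TZVP//B3LYP-D3(BJ)/def2-SVP in the gas phase. One saddle point, two counts, both correct.

Next, the level. I keep the structures and change only the energy method. With the saddle point and the minima on both sides kept as optimised at B3LYP-D3(BJ)/def2-SVP, the barrier in electronic energy above the reactant at its lowest located minimum in the gas phase comes to 35.7 kcal/mol at B3LYP-D3(BJ)/def2-SVP, 33.6 kcal/mol at B3LYP/6-31G(d), 39.2 kcal/mol at M06-2X/def2-TZVP, 39.3 kcal/mol at ωB97X-D/6-311+G(d,p) and 37.0 kcal/mol at ωB97M-V/def2-TZVP. I take the shifts one at a time, all against the level of the geometries. With B3LYP-D3(BJ)/def2-SVP as the reference, B3LYP/6-31G(d)//B3LYP-D3(BJ)/def2-SVP gives a barrier, counted from the reactant at its lowest located minimum, that is 2.1 kcal/mol lower, in electronic energy in the gas phase. On to the next one. With B3LYP-D3(BJ)/def2-SVP as the reference, M06-2X/def2-TZVP//B3LYP-D3(BJ)/def2-SVP gives a barrier, counted from the reactant at its lowest located minimum, that is 3.5 kcal/mol higher, in electronic energy in the gas phase. One more remains. With B3LYP-D3(BJ)/def2-SVP as the reference, ωB97X-D/6-311+G(d,p)//B3LYP-D3(BJ)/def2-SVP gives a barrier, counted from the reactant at its lowest located minimum, that is 3.6 kcal/mol higher, in electronic energy in the gas phase.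

Last, the medium. I stay with the reference level for this and start with one solvent and two models. Going from the gas phase to a conductor-like polarizable continuum model of toluene at B3LYP-D3(BJ)/def2-SVP, in electronic energy, moves the barrier, counted from the reactant at its lowest located minimum, by 0.4 kcal/mol: the two values count as about the same. Now its second model. Going from the gas phase to the SMD (solvation model based on density) continuum model of toluene at B3LYP-D3(BJ)/def2-SVP, in electronic energy, moves the barrier, counted from the reactant at its lowest located minimum, by 0.7 kcal/mol: the two values count as about the same. I turn to the other solvent, again with two models. Going from the gas phase to a conductor-like polarizable continuum model of acetonitrile at B3LYP-D3(BJ)/def2-SVP, in electronic energy, moves the barrier, counted from the reactant at its lowest located minimum, by 0.7 kcal/mol: the two values count as about the same. Then its second model. Going from the gas phase to the SMD (solvation model based on density) continuum model of acetonitrile at B3LYP-D3(BJ)/def2-SVP, in electronic energy, raises the barrier, counted from the reactant at its lowest located minimum, by 1.5 kcal/mol.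

Where does the step lead? I leave the barrier and look at the other end of the path, with the carbene and dinitrogen formed.

The step has a reaction energy that comes to 11.7 kcal/mol between the minima at the two ends of the path, in electronic energy at B3LYP-D3(BJ)/def2-SVP in the gas phase. The path has a reaction energy that comes to 6.1 kcal/mol between the minima at the two ends of the path, in electronic energy at ωB97M-V/def2-TZVP//B3LYP-D3(BJ)/def2-SVP in the gas phase.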